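Notes on this step, for later. The forecaster saw the drawn structures, the bonds that change, the level, the medium and the question being asked; it saw no number from the calculation, so it had no energy, no length and no bond order to lean on.

The step as drawn is `COc1ccc([C:2]#[N+:1][O-:7])cc1.Cl[CH:4]=[CH2:5]>>COc1ccc([C:2]2=[N:1][O:7][C@H:4](Cl)[CH2:5]2)cc1`. The step drawn here, read from left to right, is a 1,3-dipolar cycloaddition of a nitrile oxide to an alkene. Partner A is `COc1ccc([C:2]#[N+:1][O-:7])cc1`, which bears N1, C2 and O7, and partner B is `[CH2:5]=[CH:4]Cl`, which bears C4 and C5.

Reading the drawing: in partner A, C2 carries the methoxyphenyl ring and is triply bonded to N1, and N1 is bonded to O7. N1 bears the formal positive charge and O7 the formal negative one. In partner B, C4 bears the chlorine and is double-bonded to C5, a methylene end. Two bonds form: C2-C5 and O7-C4. C5-C4 drops to a single bond. C2 and N1 stay joined, now by a double bond, and N1 and O7 stay joined as well. That closes a five-membered ring made of C2, N1, O7, C4 and C5, with the chlorine on C4 and the methoxyphenyl ring on C2.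

So what would one expect from that alone? The forecaster judged that the chlorine would leave partner B neither strongly activated nor deactivated. It reasoned that partner B would be a relatively poor reaction partner for this nitrile oxide. It also thought that the methoxyphenyl group would slow the reaction slightly. From these points it expected a barrier somewhat above that of a simple alkyl alkene with the same partner A.

For the geometry, the forecaster mistakenly reasoned that C2 would be the more nucleophilic end toward C5, though in a nitrile oxide the nucleophilic end is the oxygen. It expected the chlorine on C4 to retard the approach of O7 slightly. The forecaster concluded that the forming O7-C4 would be somewhat longer than the forming C2-C5 at the transition state. Both forming bonds should still be long there, and the dipole should only be starting to bend. The ring closure was expected to be fairly exothermic. The forecaster concluded from all this that the transition state would be early.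

Now the calculation, geometry before energy. The optimised saddle point has a C2-C5 distance of 2.17 Å at the transition state. The forecast of 2.20 Å for C2-C5 turned out 0.03 Å too long, which counts as a hit. The carbon-oxygen bond in the making comes in with an O7-C4 distance of 2.37 Å. The forecast of 2.42 Å for O7-C4 turned out 0.05 Å too long, which counts as a hit. For scale, the closed ring has a C2-C5 distance of 1.51 Å at the product end of the path and an O7-C4 distance of 1.40 Å.

Next, the bonding itself. Bond orders are Wiberg bond orders in the IAO basis and charges are IAO charges, at B3LYP-D3(BJ)/def2-SVP. The two new links stand at a C2-C5 bond order of 0.32 at the transition state and an O7-C4 bond order of 0.21. C2-C5 has covered 32% of the way to its product bond order, and O7-C4 has covered 20% of the way to its product bond order. On average the two forming bonds stand at 26% of their change in bond order. The bonds already present in the partners come with a C2-N1 bond order of 2.04, a C5-C4 bond order of 1.63 and an N1-O7 bond order of 1.41. O7 carries a charge of -0.38 e on O7 at the reactant end of the path and then a charge of -0.31 e on O7 at the transition state. The step comes with a synchronicity of 0.76 at the transition state. The path has a single stage. Along the path C2-C5 changes before O7-C4. The blind forecast that the transition state would be early holds: this is an early transition state.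

Energy comes last in these notes. Unless the sentence names something else, read every energy as electronic energy at ωB97M-V/def2-TZVP on geometries from B3LYP-D3(BJ)/def2-SVP in the gas phase and every barrier as measured from the complex of the two partners. Start with what it costs to bend the partners and what their contact pays back: the 18.5 kcal/mol of electronic energy to distort partner A, the 4.2 kcal/mol of electronic energy to distort partner B and the electronic interaction energy of -13.0 kcal/mol between them add up to the barrier of 9.7 kcal/mol in electronic energy above the separated molecules at B3LYP-D3(BJ)/def2-SVP in the gas phase. On the orbital side, the gap from the HOMO of partner A to the LUMO of partner B at B3LYP-D3(BJ)/def2-SVP, 5.8 eV, and the gap from the HOMO of partner B to the LUMO of partner A at B3LYP-D3(BJ)/def2-SVP, 6.0 eV, are about the same. Then a check on the surroundings: at B3LYP-D3(BJ)/def2-SVP, in electronic energy, the SMD (solvation model based on density) continuum model of acetonitrile in place of the gas phase moves the barrier, counted from the separated molecules, by 0.4 kcal/mol: the two values count as about the same. The whole step comes with a reaction energy that comes to -48.2 kcal/mol in electronic energy between the minima at the two ends of the path at ωB97M-V/def2-TZVP//B3LYP-D3(BJ)/def2-SVP in the gas phase. For the climb itself, the calculation arrives at a 19.1 kcal/mol barrier in electronic energy above the complex of the two partners at ωB97M-V/def2-TZVP//B3LYP-D3(BJ)/def2-SVP in the gas phase. The blind forecast of 15.5 kcal/mol for the barrier in electronic energy above the complex of the two partners at ωB97M-V/def2-TZVP//B3LYP-D3(BJ)/def2-SVP in the gas phase turned out 3.6 kcal/mol too low.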